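`CS[C:2](=[S:3])[O:8][CH2:6][CH2:5]C1CCC1`

A ring of six reacting atoms at the saddle point, S3, H5, C5, C6, O8 and C2, holds every bond change of the reaction `CS[C:2](=[S:3])[O:8][CH2:6][CH2:5]C1CCC1>>CS[C:2]([SH:3])=[O:8].C1CC([CH:5]=[CH2:6])C1`. As drawn, from left to right, this step is a Chugaev elimination. The reactant `CS[C:2](=[S:3])[O:8][CH2:6][CH2:5]C1CCC1` is a xanthate ester. Its central carbon, C2, has three neighbours: the sulfur of a methylsulfanyl group, the thione sulfur S3 by a double bond, and the oxygen O8 by a single bond. A two-carbon chain extends from O8. C6 is the methylene carbon bonded to O8, and it bears two hydrogens and no other group. C5 is the next carbon along the chain, and it bears two hydrogens, one of them H5, and a cyclobutyl group. That saturated ring has four carbon atoms, and none of its bonds changes. The sulfur of the methylsulfanyl group keeps both of its bonds as well. No atom of the reactant or of the products carries a formal charge as drawn. One molecule gives two, and between them one bond forms and two break. H5-S3 forms, and H5-C5 breaks. C6-O8 breaks, which severs the two-carbon chain from the oxygen. Three further bonds change their order. C5-C6 rises to a double bond. O8-C2 rises to a double bond. C2-S3 drops to a single bond. The products are `CS[C:2](=[O:8])[SH:3]`, in which S3 now bears the former H5 as a thiol group and C2 bears a carbonyl oxygen, and vinylcyclobutane `C=CC1CCC1`, whose new carbon-carbon double bond is a terminal vinyl group on the four-membered ring. B3LYP-D3(BJ)/def2-SVP for energies, geometries and harmonic frequencies alike, an ideal gas at 298.15 K and 1 atm; in this class one molecule passes through the saddle point, and barriers count from the reactant at its lowest located minimum. The Gibbs free energy of activation is the electronic barrier plus the changes in zero-point energy and thermal enthalpy, plus the entropy term, which is minus the temperature times the change in entropy. A correction of -5.9 kcal/mol leads from 38.8 kcal/mol in electronic energy to 32.9 kcal/mol in free energy. By itself the entropy term is -1.5 kcal/mol: on one molecule's way to the saddle point, translation and nearly all rotation stay as they were. 109 reactions counted for the class: a median correction of -4.8 kcal/mol, four in five between -5.9 kcal/mol and -3.2 kcal/mol; here it lies at the lower end of that range. Among these reactions a correction of -4.8 kcal/mol brought the electronic barrier to the one in free energy, within a margin of 1.6 kcal/mol, in at least four cases in five. For this reaction the median correction gives 34.0 kcal/mol, the computed barrier 32.9 kcal/mol: a gap of 1.1 kcal/mol, inside the margin.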